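`C[CH:8](C#N)[CH:2](O)[C-:7]=[NH2+:9]`

Let us start with the ring of three atoms, C8, C2 and C7, that the reacting atoms form at the saddle point. We draw the reactant `C[CH:8](C#N)[CH:2](O)[C-:7]=[NH2+:9]` on the left of the board. C8 carries a methyl group and a cyano group and is bonded to C2. C2 carries the hydroxyl group and is bonded to C7. C7 bears the formal negative charge and is drawn with a double bond to N9, which bears the formal positive charge. On the right we draw the product `C[CH:8](C#N)/[C:7]([NH2:9])=[CH:2]/O`. There C8, with its methyl and cyano groups, stands on C7. The step is therefore a shift of a carbon group from one atom to its neighbour: C8-C7 forms and C8-C2 breaks. In the same step C7-N9 drops to a single bond, and C7-C2 rises to a double bond, with the formal charges gone from the drawing.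

Now we need an energy scale, and we fix the convention here: barriers are counted from the minimum at the reactant end of the path; unless something else is named they are given in electronic energy, in the gas phase, at B3LYP-D3(BJ)/def2-SVP. The saddle point and the minima on both sides were optimised at that level, and every other level is a single point on those structures.

What do we want to learn from this board? How high is the climb to the three-membered arrangement, and how much does that number move when the level changes while the structures stay as they are?

We take the shifts one level at a time. With the dispersion term we begin: at B3LYP-D3(BJ)/def2-SVP, in electronic energy, the D3(BJ) dispersion term moves the barrier, counted from the minimum at the reactant end of the path, by 0.8 kcal/mol, which counts as about the same. Next, in electronic energy in the gas phase, the change from B3LYP-D3(BJ)/def2-SVP to M06-2X/def2-TZVP//B3LYP-D3(BJ)/def2-SVP raises the barrier, counted from the minimum at the reactant end of the path, by 3.3 kcal/mol. For the remaining level, in electronic energy in the gas phase, the change from B3LYP-D3(BJ)/def2-SVP to ωB97M-V/def2-TZVP//B3LYP-D3(BJ)/def2-SVP raises the barrier, counted from the minimum at the reactant end of the path, by 4.4 kcal/mol.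

Then the reaction energies, written in the same order in a corner of the board. At the geometry's own level the step has a -34.9 kcal/mol reaction energy in electronic energy between the minima at the two ends of the path at B3LYP-D3(BJ)/def2-SVP in the gas phase. Leaving out the dispersion term, we write down a -34.7 kcal/mol reaction energy in electronic energy between the minima at the two ends of the path at B3LYP/def2-SVP//B3LYP-D3(BJ)/def2-SVP in the gas phase. The next entry is a -32.9 kcal/mol reaction energy in electronic energy between the minima at the two ends of the path at M06-2X/def2-TZVP//B3LYP-D3(BJ)/def2-SVP in the gas phase. The column closes with a -31.4 kcal/mol reaction energy in electronic energy between the minima at the two ends of the path at ωB97M-V/def2-TZVP//B3LYP-D3(BJ)/def2-SVP in the gas phase.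

Finally the barriers themselves, side by side under the saddle point we drew: keeping the structures of the saddle point and of the minima on both sides as B3LYP-D3(BJ)/def2-SVP gave them, the barrier in electronic energy above the minimum at the reactant end of the path in the gas phase is 34.9 kcal/mol at B3LYP-D3(BJ)/def2-SVP, 35.6 kcal/mol at B3LYP/def2-SVP, 38.2 kcal/mol at M06-2X/def2-TZVP and 39.3 kcal/mol at ωB97M-V/def2-TZVP.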